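Note to self on this step: `C[C:6]1=[N+:1]([O-:7])CCC1.C/[CH:8]=[CH:2]\OC(F)(F)F>>C[C@:6]12CCC[N:1]1[O:7][C@@H:2](OC(F)(F)F)[C@H:8]2C`.

The forecaster's first thought was that electronic matching should decide which new contact runs ahead. It reasoned that the oxygen on C2 should make C8 the nucleophilic end of the alkene. It pictured C6 as the electrophilic terminus of the dipole and O7 as the nucleophilic one. The C6-C8 contact should therefore be the more advanced one, and O7-C2 should trail it. Two things should blunt this. The forecaster argued that the trifluoromethyl group should drain much of the donor power of the ether oxygen. The forecaster judged that the methyl groups on C6 and C8 would resist a very short contact. So it expected O7-C2 to stand longer than C6-C8 at the transition state.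

For the barrier, the forecaster assumed that the weak donor would give little acceleration. It expected the two methyl groups and the ether substituent to add a further cost. The forecaster reasoned that the forming bonds should still be long and the reacting carbons only partly pyramidalized, which would make the transition state central.

Now the calculation. As drawn, from left to right, this step is a 1,3-dipolar cycloaddition of a nitrone to an alkene. Partner A is `C[C:6]1=[N+:1]([O-:7])CCC1`, which bears N1, C6 and O7, and partner B is `C/[CH:8]=[CH:2]\OC(F)(F)F`, which bears C2 and C8. Worth redrawing once: C6 carries a methyl group and sits in a five-membered ring with N1, C2 carries the trifluoromethoxy group, and C8 carries a methyl group. Two bonds form, C6-C8 and O7-C2. In the product, N1, O7, C2, C8 and C6 make a new five-membered ring, fused to the original one at C6-N1.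

The path runs in one stage. The saddle point has a single imaginary frequency of 439i cm-1. Its carbon end shows C6-C8 at 2.21 Å at the transition state. The forecast of 2.20 Å for C6-C8 was 0.01 Å too short, which counts as a hit. Its oxygen end shows O7-C2 at 2.00 Å. The forecast of 2.32 Å for O7-C2 was 0.32 Å too long. For comparison, the product has C6-C8 at 1.55 Å at the product end of the path and O7-C2 at 1.38 Å.

Next question: how far have the bonds come? The charges are IAO charges and the bond orders are of Wiberg's kind, in the IAO basis, at B3LYP-D3(BJ)/def2-SVP. The bond order of C6-C8 at the transition state, 0.40, and that of O7-C2, 0.39, are about the same. Around the reacting ring one also finds C6-N1 with a bond order of 1.29 at the transition state, C8-C2 with a bond order of 1.42 and N1-O7 with a bond order of 1.19. C6-C8 has covered 41% of the way to its product bond order, and O7-C2 has covered 37% of the way to its product bond order. The saddle point carries a synchronicity of 0.95 at the transition state. On average the two forming bonds stand at 39% of their change in bond order at the transition state. The blind forecast that the transition state would be central does not hold: the saddle point is early.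

On charge passing between the two molecules, partner A has given up 0.03 e of charge at the transition state, and partner B has taken up 0.03 e of charge at the transition state. For the frontier orbitals, the gap from the HOMO of partner A to the LUMO of partner B at B3LYP-D3(BJ)/def2-SVP, 5.7 eV, is smaller than the gap from the HOMO of partner B to the LUMO of partner A at B3LYP-D3(BJ)/def2-SVP, 6.8 eV.

Now the cost. What follows is electronic energy at ωB97M-V/def2-TZVP on geometries from B3LYP-D3(BJ)/def2-SVP in the gas phase, with each barrier counted from the complex of the two partners, wherever nothing else is named. Bending the two reactants comes in here, and the electronic distortion energy of partner A at B3LYP-D3(BJ)/def2-SVP in the gas phase, 20.0 kcal/mol, is larger than that of partner B, 14.8 kcal/mol. Against that stands an electronic interaction energy of -24.4 kcal/mol between the two distorted partners at the transition state at B3LYP-D3(BJ)/def2-SVP in the gas phase. The 20.0 kcal/mol of electronic energy to distort partner A, the 14.8 kcal/mol of electronic energy to distort partner B and the electronic interaction energy of -24.4 kcal/mol between them add up to the barrier of 10.4 kcal/mol in electronic energy above the separated molecules at B3LYP-D3(BJ)/def2-SVP in the gas phase. Over the whole step the calculation has a reaction energy of -28.7 kcal/mol at ωB97M-V/def2-TZVP//B3LYP-D3(BJ)/def2-SVP in the gas phase, in electronic energy, between the minima at the two ends of the path. The step has to clear a barrier of 22.6 kcal/mol at ωB97M-V/def2-TZVP//B3LYP-D3(BJ)/def2-SVP in the gas phase, in electronic energy, above the complex of the two partners. The blind forecast of 15.0 kcal/mol for the barrier in electronic energy above the complex of the two partners at ωB97M-V/def2-TZVP//B3LYP-D3(BJ)/def2-SVP in the gas phase was 7.6 kcal/mol too low.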